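I start with what is drawn, group by group. In `Br[C:3](=[CH2:1])[CH:6]=[O:2]` a bromine sits on C3. C3 is bonded to the methylene end C1 and to C6, and C6 is the aldehyde carbon that carries O2. In `CO[C:7]1=[CH:8]CCCC1` a methoxy group sits on C7. A ring double bond joins C7 to C8, and C8 carries one hydrogen.

I write the whole step out: `Br[C:3](=[CH2:1])[CH:6]=[O:2].CO[C:7]1=[CH:8]CCCC1>>CO[C@:7]12CCCC[C@H:8]1[CH2:1][C:3](Br)=[CH:6][O:2]2`. Two bonds form, C1-C8 and O2-C7. C3-C6 rises to a double bond. C1-C3 drops to a single bond. C6-O2 drops to a single bond, and so does C8-C7. The product keeps the bromine on C3 and the methoxy group on C7. C7 now bears two oxygens, O2 and the methoxy oxygen. I commit to that bond list.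

The step drawn here, read from left to right, is a hetero-Diels-Alder reaction of a heterodiene with an alkene. The group on the reacting carbon of the ring sits under the diene's two inner atoms, and the ring that holds the reacting double bond points away from them.

Now the height of the barrier. The forecaster reasoned that the bromine and the methoxy group would polarize the partners and bring the barrier down. It reasoned that the quaternary carbon formed at C7 would add a cost.

Then the energy of the whole step. The forecaster argued that two pi bonds would become two sigma bonds. It thought that the new carbon-oxygen single bond would be weak against the carbonyl lost. It expected a downhill step in electronic energy all the same.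

I fix my terms: unless something else is named, an energy here is an electronic energy at ωB97M-V/def2-TZVP on geometries from B3LYP-D3(BJ)/def2-SVP in the gas phase and a barrier is counted from the separated molecules. For the saddle point the calculation finds a barrier that comes to 14.8 kcal/mol in electronic energy above the separated molecules at ωB97M-V/def2-TZVP//B3LYP-D3(BJ)/def2-SVP in the gas phase. The blind forecast of 14.0 kcal/mol for the barrier in electronic energy above the separated molecules at ωB97M-V/def2-TZVP//B3LYP-D3(BJ)/def2-SVP in the gas phase lies 0.8 kcal/mol under the calculated value and counts as a hit.

I go through the kinds of energy one at a time. Zero-point energy gives me a barrier that comes to 16.6 kcal/mol in electronic energy with zero-point energy above the separated molecules at ωB97M-V/def2-TZVP//B3LYP-D3(BJ)/def2-SVP in the gas phase. Enthalpy comes next, with a barrier that comes to 16.2 kcal/mol in enthalpy above the separated molecules at ωB97M-V/def2-TZVP//B3LYP-D3(BJ)/def2-SVP in the gas phase. Free energy brings me to a barrier that comes to 29.6 kcal/mol in free energy (harmonic, 1 atm) above the separated molecules at ωB97M-V/def2-TZVP//B3LYP-D3(BJ)/def2-SVP in the gas phase. My next question is the treatment of the low modes, and here I have a barrier that comes to 30.6 kcal/mol in free energy (low modes after Grimme, 1 atm) above the separated molecules at ωB97M-V/def2-TZVP//B3LYP-D3(BJ)/def2-SVP in the gas phase.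

The standard state is still open. The standard state of a free energy for dissolved species is the reference concentration, a fixed amount of each species per litre, at which that free energy is counted. On that footing I write down a barrier that comes to 27.7 kcal/mol in free energy (harmonic, 1 M) above the separated molecules at ωB97M-V/def2-TZVP//B3LYP-D3(BJ)/def2-SVP in the gas phase. With the Grimme treatment I reach a barrier that comes to 28.7 kcal/mol in free energy (low modes after Grimme, 1 M) above the separated molecules at ωB97M-V/def2-TZVP//B3LYP-D3(BJ)/def2-SVP in the gas phase.

That settles the saddle point, and I turn to where the step leads. I note a reaction energy that comes to -31.7 kcal/mol in electronic energy between the minima at the two ends of the path at B3LYP-D3(BJ)/def2-SVP in the gas phase. I also find a reaction energy that comes to -35.0 kcal/mol in electronic energy between the minima at the two ends of the path at ωB97M-V/def2-TZVP//B3LYP-D3(BJ)/def2-SVP in the gas phase. I then take a reaction energy that comes to -37.8 kcal/mol in electronic energy between the separate, relaxed molecules of the two sides at ωB97M-V/def2-TZVP//B3LYP-D3(BJ)/def2-SVP in the gas phase. The blind forecast of -27.0 kcal/mol for the reaction energy in electronic energy between the separate, relaxed molecules of the two sides at ωB97M-V/def2-TZVP//B3LYP-D3(BJ)/def2-SVP in the gas phase lies 10.8 kcal/mol over the calculated value.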